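The forecaster could see the two drawn structures, `[O:3]=[CH:8][CH2:5][C@@H:7]1[O:6][CH2:1]1` and `[O:3]([CH:8]=[CH2:5])[CH2:1][CH:7]=[O:6]`, the list of bonds that change, and the method that would be applied. It could see no energy, no distance and no bond order from the calculation itself.

The drawings alone say this much. The reactant carries an aldehyde group, O3 and C8, joined through the methylene carbon C5 to the epoxide carbon C7. The three-membered ring is completed by O6 and the methylene carbon C1. In the product O3-C1 forms, C1-O6 breaks and C5-C7 breaks. C7-O6 rises to a double bond, C8-C5 rises to a double bond, and O3-C8 drops to a single bond. The six reacting atoms, O3, C8, C5, C7, O6 and C1, form a ring at the transition state.

On the height of the barrier, the forecaster reasoned that opening the small ring and gaining a new aldehyde would help the step. It also reasoned that the aldehyde oxygen would be a poor nucleophile and that a carbon-carbon bond would have to be given up. It therefore expected a barrier of the kind it associated with thermal six-membered rearrangements. On geometry, the forecaster pictured the attack of O3 on C1 and the opening of the epoxide as running ahead of the carbon-carbon cleavage. The forecaster argued that C5-C7 should weaken only once O6 had begun to take on carbonyl character at C7. It nonetheless guessed that both breaking bonds would be stretched at the saddle point, and that C5-C7 would be the longer of the two. With bonds expected to be roughly midway between made and broken, the forecaster concluded that the transition state would be central.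

The geometry comes before the energy. For the two breaking bonds, the calculation gives a C1-O6 distance of 1.42 Å at the reactant end of the path and a C5-C7 distance of 1.51 Å. The saddle point located by the calculation shows O3-C1 at 1.87 Å and C1-O6 at 2.12 Å and C5-C7 at 1.64 Å at the transition state, and it carries a single imaginary frequency of 660i cm-1. How far each bond has gone is a question of bond orders; charges are IAO charges and bond orders are Wiberg bond orders in the IAO basis, at B3LYP-D3(BJ)/def2-SVP. By that count, C1-O6 stands at 69% of its change in bond order at the transition state, O3-C1 stands at 48% of its change in bond order, and C5-C7 stands at 20% of its change in bond order. The calculation further finds that the bond order of C5-C7 at the transition state, 0.80, is larger than that of C1-O6, 0.34. As for the sequence, along the path C5-C7 lags behind C1-O6, and the path has a single stage. Over the whole set, the three forming and breaking bonds have made 46% of their change in bond order on average at the transition state. The charge on the departing oxygen can be followed as well: the calculation gives a charge of -0.40 e on O6 at the reactant end of the path and a charge of -0.58 e on O6 at the transition state.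

The energies need their convention stated once: what follows is electronic energy at ωB97M-V/def2-TZVP on geometries from B3LYP-D3(BJ)/def2-SVP in the gas phase wherever nothing else is named, with each barrier counted from the minimum at the reactant end of the path. The calculation gives a barrier of 54.5 kcal/mol in electronic energy above the minimum at the reactant end of the path at ωB97M-V/def2-TZVP//B3LYP-D3(BJ)/def2-SVP in the gas phase. For the balance between the two ends it gives a reaction energy of -2.9 kcal/mol in electronic energy between the minima at the two ends of the path at ωB97M-V/def2-TZVP//B3LYP-D3(BJ)/def2-SVP in the gas phase.

The guesses can now be taken item by item. On the energy, the blind forecast of 40.0 kcal/mol for the barrier in electronic energy above the minimum at the reactant end of the path at ωB97M-V/def2-TZVP//B3LYP-D3(BJ)/def2-SVP in the gas phase came out 14.5 kcal/mol too low. On the epoxide bond, the blind forecast of 1.95 Å for C1-O6 at the transition state came out 0.17 Å too short. On the carbon-carbon bond, the forecast of 2.15 Å for C5-C7 came out 0.51 Å too long. On the place of the saddle point along the path, the blind forecast that the transition state would be central holds: the saddle point is central.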